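I write the step down: `C[C:9]#[N+:6][S-:1].COC(=O)O[CH:7]=[C:4](C)C>>COC(=O)O[C@@H:7]1[S:1][N:6]=[C:9](C)[C:4]1(C)C`. Bonds to make: C9-C4 and S1-C7. Nothing breaks outright. C9-N6 is drawn triple on the left and double on the right. C4-C7 drops to a single bond. C9 carries a methyl group, C4 carries two, and C7 carries one oxygen. On the right, the atoms C7, S1, N6, C9 and C4 form a ring of five.

As drawn, from left to right, this step is a 1,3-dipolar cycloaddition of a nitrile sulfide to an alkene.

The saddle point and the minima on both sides were optimised at B3LYP-D3(BJ)/def2-SVP. Every other level is a single point on those geometries. Which way does each level shift the barrier, and by how much? How high is the barrier at each level? What reaction energy does each level give? I fix one order and keep it: the basis set step, then one functional name after another.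

What follows is electronic energy at B3LYP-D3(BJ)/def2-SVP in the gas phase wherever nothing else is named, with each barrier counted from the separated molecules.

I start with the basis set step: going from B3LYP-D3(BJ)/def2-SVP to B3LYP-D3(BJ)/def2-TZVP//B3LYP-D3(BJ)/def2-SVP, in electronic energy in the gas phase, raises the barrier, counted from the separated molecules, by 3.0 kcal/mol. Next I swap the functional name and keep the basis set: going from B3LYP-D3(BJ)/def2-SVP to PBE0-D3(BJ)/def2-SVP//B3LYP-D3(BJ)/def2-SVP, in electronic energy in the gas phase, moves the barrier, counted from the separated molecules, by 0.2 kcal/mol, which counts as about the same. Then comes another name: going from B3LYP-D3(BJ)/def2-SVP to M06-2X/6-31G(d)//B3LYP-D3(BJ)/def2-SVP, in electronic energy in the gas phase, raises the barrier, counted from the separated molecules, by 4.6 kcal/mol. That name has a second basis set: going from B3LYP-D3(BJ)/def2-SVP to M06-2X/6-311+G(d,p)//B3LYP-D3(BJ)/def2-SVP, in electronic energy in the gas phase, raises the barrier, counted from the separated molecules, by 4.5 kcal/mol. One name remains: going from B3LYP-D3(BJ)/def2-SVP to ωB97X-D/6-311+G(d,p)//B3LYP-D3(BJ)/def2-SVP, in electronic energy in the gas phase, raises the barrier, counted from the separated molecules, by 5.9 kcal/mol.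

Now the barriers themselves, in the same order. My starting point is the geometry's own level, where the calculation has an 8.2 kcal/mol barrier in electronic energy above the separated molecules at B3LYP-D3(BJ)/def2-SVP in the gas phase. The basis set step leaves me with an 11.1 kcal/mol barrier in electronic energy above the separated molecules at B3LYP-D3(BJ)/def2-TZVP//B3LYP-D3(BJ)/def2-SVP in the gas phase. Next stands a 7.9 kcal/mol barrier in electronic energy above the separated molecules at PBE0-D3(BJ)/def2-SVP//B3LYP-D3(BJ)/def2-SVP in the gas phase. For the same saddle point I then have a 12.7 kcal/mol barrier in electronic energy above the separated molecules at M06-2X/6-31G(d)//B3LYP-D3(BJ)/def2-SVP in the gas phase. The second basis set of that name gives a 12.6 kcal/mol barrier in electronic energy above the separated molecules at M06-2X/6-311+G(d,p)//B3LYP-D3(BJ)/def2-SVP in the gas phase. The remaining name gives a 14.1 kcal/mol barrier in electronic energy above the separated molecules at ωB97X-D/6-311+G(d,p)//B3LYP-D3(BJ)/def2-SVP in the gas phase.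

Now the two ends of the step, with the ring of five on the right. I begin again at the geometry's own level, with a reaction energy of -41.2 kcal/mol in electronic energy between the separate, relaxed molecules of the two sides at B3LYP-D3(BJ)/def2-SVP in the gas phase. The basis set step brings a reaction energy of -38.5 kcal/mol in electronic energy between the separate, relaxed molecules of the two sides at B3LYP-D3(BJ)/def2-TZVP//B3LYP-D3(BJ)/def2-SVP in the gas phase. Next I write down a reaction energy of -49.5 kcal/mol in electronic energy between the separate, relaxed molecules of the two sides at PBE0-D3(BJ)/def2-SVP//B3LYP-D3(BJ)/def2-SVP in the gas phase. Then stands a reaction energy of -46.8 kcal/mol in electronic energy between the separate, relaxed molecules of the two sides at M06-2X/6-31G(d)//B3LYP-D3(BJ)/def2-SVP in the gas phase. Beside it I put a reaction energy of -46.0 kcal/mol in electronic energy between the separate, relaxed molecules of the two sides at M06-2X/6-311+G(d,p)//B3LYP-D3(BJ)/def2-SVP in the gas phase. My list closes with a reaction energy of -46.6 kcal/mol in electronic energy between the separate, relaxed molecules of the two sides at ωB97X-D/6-311+G(d,p)//B3LYP-D3(BJ)/def2-SVP in the gas phase.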